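Notes to self, starting from the groups: the trifluoromethyl group sits on one bridgehead, a hydrogen on the other, and an acetyl group on the alkene carbon next to the trifluoromethyl-bearing bridgehead: `CC(=O)[C:8]1=[CH:9][C@H:3]2[C:1](=O)[O:11][C@:7]1(C(F)(F)F)[CH:2]=[CH:10]2>>O=[C:1]=[O:11].CC(=O)[c:8]1[c:7](C(F)(F)F)[cH:2][cH:10][cH:3][cH:9]1`. The step drawn here, read from left to right, is a retro-Diels-Alder loss of carbon dioxide from the bicyclic adduct of a 2-pyrone and an alkyne.

The reactant has two bridgeheads, C3 and C7, joined by three bridges, each two atoms long. Any two bridges close a six-membered ring with the bridgeheads. One bridge is the lactone: C1 is its carbonyl carbon, bonded to C3, and O11 is its ring oxygen, bonded to C7. The other two bridges are C9-C8 and C10-C2, both drawn as double bonds. C8 carries the acetyl group and is bonded to C7; C9 carries a hydrogen and is bonded to C3. C2 is bonded to C7, C10 is bonded to C3, and each carries a hydrogen. C7 has four neighbours: O11, C8, C2 and the carbon of the trifluoromethyl group. C3 has C1, C9, C10 and its hydrogen.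

Two bonds break: C3-C1 and C7-O11, the two that tie the lactone bridge to the bridgeheads. C1 and O11 stay bonded to each other, and O11-C1 rises to a double bond. With its carbonyl oxygen still in place, C1 now bears two double bonds to oxygen, and that unit is carbon dioxide, `O=C=O`. Around the six remaining ring carbons, C3-C10, C3-C9, C2-C7 and C7-C8 gain double-bond character, and C10-C2 and C9-C8, drawn double in the reactant, end as bonds of the new ring. The acetyl and trifluoromethyl groups stay attached throughout. What is new in the other product, `CC(=O)[c:8]1[cH:9][cH:3][cH:10][cH:2][c:7]1C(F)(F)F`, is a benzene ring, with the trifluoromethyl group on C7, the acetyl group on neighbouring C8, and one hydrogen each on C2, C10, C3 and C9.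

Both barriers count from the reactant at its lowest located minimum, at B3LYP-D3(BJ)/def2-SVP, with geometries and harmonic frequencies of that level, as an ideal gas at 298.15 K and 1 atm; in this class one molecule passes through the saddle point. A Gibbs free energy of activation adds to the electronic barrier the changes in zero-point energy, thermal enthalpy and, times minus the temperature, entropy. In electronic energy 15.2 kcal/mol, in free energy 13.5 kcal/mol: this reaction's correction comes to -1.7 kcal/mol. By itself the entropy term is -0.2 kcal/mol: on one molecule's way to the saddle point, translation and nearly all rotation stay as they were. 163 reactions of the class are counted: their median correction is -1.9 kcal/mol, and four of five run from -2.2 kcal/mol to -1.5 kcal/mol; here it lies inside that range. Taking 1.9 kcal/mol off the electronic barrier of each of these reactions gave the one in free energy to within 0.4 kcal/mol in at least four cases in five: the margin to keep. What the median correction gives here, 13.3 kcal/mol, misses the computed 13.5 kcal/mol by 0.2 kcal/mol: inside the margin.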